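`O=[C:3]=[C:1](Cl)Cl.C[Si](C)(C)[C:9]#[CH:4]`

Two chlorine atoms sit on C1, the end carbon of the ketene `O=[C:3]=[C:1](Cl)Cl`, and right beside C1 stands C3, the carbon that carries the oxygen. In the alkyne `[CH:4]#[C:9][Si](C)(C)C`, C9 carries a trimethylsilyl group and C4, the other end of the triple bond, carries one hydrogen. The reaction as drawn is `O=[C:3]=[C:1](Cl)Cl.C[Si](C)(C)[C:9]#[CH:4]>>C[Si](C)(C)[C:9]1=[CH:4][C:3](=O)[C:1]1(Cl)Cl`. The step drawn here, read from left to right, is a [2+2] cycloaddition of a ketene with an alkyne to a cyclobutenone. Two bonds form: C1-C9 joins the chlorine-bearing carbon to the silicon-bearing carbon, and C3-C4 joins the carbon with the oxygen to the carbon with the hydrogen. C1-C3, a double bond in the ketene, drops to a single bond. C4-C9, a triple bond in the alkyne, is a double bond in the product `C[Si](C)(C)[C:9]1=[CH:4][C:3](=O)[C:1]1(Cl)Cl`. That product has a ring of four carbons, in the order C1, C3, C4, C9. Its two chlorines and its silyl group stand on neighbouring ring atoms, and its carbonyl carbon is bonded to the ring's only carbon with a hydrogen.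

Every structure stays as optimised in the gas phase; a solvent model changes the energy alone; all barriers rest on electronic energies from B3LYP-D3(BJ)/def2-SVP; the zero of every barrier is the separated molecules. This step's barrier is 6.7 kcal/mol in the gas phase and 4.5 kcal/mol in a conductor-like polarizable continuum model of acetonitrile; that makes a shift of -2.2 kcal/mol. With 80 steps of this class counted, the median of the shifts is -1.7 kcal/mol, and -3.2 kcal/mol to -0.4 kcal/mol is the span of eight in ten; this step belongs to those counted and lies within that span. With a further step of the class in view, the estimate of the barrier in the conductor-like model of acetonitrile is the value in the gas phase less 1.7 kcal/mol, plus or minus 1.5 kcal/mol, the span's greatest distance from the median; what the margin covers is the shift's spread among the counted steps, not a model's error; with 1.5 kcal/mol of margin on 1.7 kcal/mol, eight cases of ten share the sign of the shift, while its size runs from -3.2 kcal/mol to -0.4 kcal/mol. Carried out on this step, the rule gives 6.7 kcal/mol less 1.7 kcal/mol, that is 5.0 kcal/mol, beside 4.5 kcal/mol computed in the conductor-like model of acetonitrile; the two lie 0.5 kcal/mol apart, inside the margin; with nothing taken off the gap would be 2.2 kcal/mol.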